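Which bonds have to be made and broken in `COC(=O)[C:7]1=[C:3](COC(C)=O)[O:5][C:9](=[O:6])[C:1]1=[O:2]>>COC(=O)[C:7]([C:3](COC(C)=O)=[O:5])=[C:1]=[O:2].[C-:9]#[O+:6]`, and how high is the barrier?

Two bonds have to break, O5-C9 and C9-C1; every other change among the labelled atoms is a change of bond order. As drawn, from left to right, this step is a loss of carbon monoxide from a furan-2,3-dione to an alpha-oxoketene.

Start with the reactant, `COC(=O)[C:7]1=[C:3](COC(C)=O)[O:5][C:9](=[O:6])[C:1]1=[O:2]`. It holds a ring of five atoms, C7, C3, O5, C9 and C1: four carbons and one oxygen. C7 and C3 are joined by the double bond of the ring. C7 carries a methyl ester group, and C3 carries an acetoxymethyl group, a methylene carbon joined to the oxygen of an acetate. O5 is the ring oxygen, bonded to C3 and to C9. C9 is a carbonyl carbon with O6 as its oxygen. C1, its neighbour in the ring, is a second carbonyl carbon with O2 as its oxygen, and C1 is bonded to C7.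

Now the change. With O5-C9 and C9-C1 broken, the ring is open and C9 leaves with O6 as carbon monoxide, `[C-:9]#[O+:6]`. C9-O6 rises to a triple bond, and the drawn structure places a formal negative charge on C9 and a formal positive charge on O6. The other product is the open chain `COC(=O)[C:7](=[C:1]=[O:2])[C:3](=[O:5])COC(C)=O`. O5 now stands on C3 alone: C3-O5 rises to a double bond, and C3 is a ketone carbon that bears the acetoxymethyl group. C7-C3 drops to a single bond and C1-C7 rises to a double bond. C7 bears the methyl ester group, and C1 bears only C7 and O2, as the carbonyl end of the ketene unit.

Counted from the reactant at its lowest located minimum: electronic energies, gas phase, geometries from B3LYP-D3(BJ)/def2-SVP throughout. The barrier of this step: 25.1 kcal/mol at M06-2X/def2-TZVP; 25.0 kcal/mol at ωB97M-V/def2-TZVP; the move, -0.1 kcal/mol. That move has a median of -1.0 kcal/mol in its class (219 steps computed alike) and runs from -1.5 kcal/mol to -0.4 kcal/mol in eight of ten: this step lies over the upper end of that span. What to allow for on a next step of this class computed alike: 0.6 kcal/mol around the barrier at M06-2X/def2-TZVP with the class's median added, as in eight of ten or more of these steps. For this step the sum did not come within the allowance: 24.1 kcal/mol, 0.9 kcal/mol from its barrier at ωB97M-V/def2-TZVP.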